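Question: how high is the barrier of the step `N#C[C:9]1=[C:2](Br)[C@H:1]2O[C@@H:4]1[CH:8]=[CH:5]2>>N#C[C:9]#[C:2]Br.o1[cH:1][cH:5][cH:8][cH:4]1`, and how far does the number move with the kind of energy, the level and the medium?

Answer. In the reactant, C9 carries the cyano group and C2 carries the bromine, and these two carbons share a double bond. C2 is joined to the bridgehead C1 and C9 to the bridgehead C4, while an oxygen links C1 and C4. C5 and C8 share the other double bond of the bicycle. C1-C2 and C4-C9 break, which sets free `c1ccoc1` and `N#CC#CBr`. As drawn, from left to right, this step is a retro-Diels-Alder loss of an alkyne from a 7-oxanorbornadiene to a furan.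

From the structures one would expect the step to be eased by the furan ring that it would regain. The forecaster reasoned that the cyano group and the bromine should stabilise the expelled alkyne. It argued that the saddle point would unmake two sigma bonds only in part, and that the new pi bond would be only partly formed. The forecaster concluded that a barrier should remain. The forecaster reasoned that the regained ring and the conjugated alkyne should nearly offset the two lost sigma bonds, which would leave the products above the reactant.

Throughout, the level is ωB97M-V/def2-TZVP//B3LYP-D3(BJ)/def2-SVP in the gas phase, the energies are given in electronic energy and a barrier is counted from the reactant at its lowest located minimum, unless something else is named. The calculation gives a 42.5 kcal/mol barrier above the reactant at its lowest located minimum, in electronic energy at ωB97M-V/def2-TZVP//B3LYP-D3(BJ)/def2-SVP in the gas phase. The blind forecast of 30.0 kcal/mol for the barrier in electronic energy above the reactant at its lowest located minimum at ωB97M-V/def2-TZVP//B3LYP-D3(BJ)/def2-SVP in the gas phase lies 12.5 kcal/mol under the calculated value.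

The kinds of energy come next. Zero-point energy leaves a 40.3 kcal/mol barrier above the reactant at its lowest located minimum, in electronic energy with zero-point energy at ωB97M-V/def2-TZVP//B3LYP-D3(BJ)/def2-SVP in the gas phase. Enthalpy comes to a 41.0 kcal/mol barrier above the reactant at its lowest located minimum, in enthalpy at ωB97M-V/def2-TZVP//B3LYP-D3(BJ)/def2-SVP in the gas phase. The harmonic treatment yields a 39.3 kcal/mol barrier above the reactant at its lowest located minimum, in free energy (harmonic, 1 atm) at ωB97M-V/def2-TZVP//B3LYP-D3(BJ)/def2-SVP in the gas phase. The treatment of the low modes yields a 39.6 kcal/mol barrier above the reactant at its lowest located minimum, in free energy (low modes after Grimme, 1 atm) at ωB97M-V/def2-TZVP//B3LYP-D3(BJ)/def2-SVP in the gas phase. The standard state names the reference pressure or concentration of a dissolved species at which its free energy is counted. The molar standard state has a 39.3 kcal/mol barrier above the reactant at its lowest located minimum, in free energy (harmonic, 1 M) at ωB97M-V/def2-TZVP//B3LYP-D3(BJ)/def2-SVP in the gas phase. With the low modes treated in the same way, it has a 39.6 kcal/mol barrier above the reactant at its lowest located minimum, in free energy (low modes after Grimme, 1 M) at ωB97M-V/def2-TZVP//B3LYP-D3(BJ)/def2-SVP in the gas phase.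

The same geometries can then go to other levels. Keeping the structures of the saddle point and of the minima on both sides as B3LYP-D3(BJ)/def2-SVP gave them, the barrier in electronic energy above the reactant at its lowest located minimum in the gas phase is 32.9 kcal/mol at B3LYP-D3(BJ)/def2-SVP, 39.1 kcal/mol at PBE0-D3(BJ)/def2-SVP, 38.7 kcal/mol at PBE0-D3(BJ)/def2-TZVP and 42.5 kcal/mol at ωB97M-V/def2-TZVP. Set against B3LYP-D3(BJ)/def2-SVP, PBE0-D3(BJ)/def2-SVP//B3LYP-D3(BJ)/def2-SVP raises the barrier, counted from the reactant at its lowest located minimum, by 6.2 kcal/mol; both barriers are in electronic energy in the gas phase. Next, set against B3LYP-D3(BJ)/def2-SVP, PBE0-D3(BJ)/def2-TZVP//B3LYP-D3(BJ)/def2-SVP raises the barrier, counted from the reactant at its lowest located minimum, by 5.8 kcal/mol; both barriers are in electronic energy in the gas phase.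

Continuum media come last. The barrier, counted from the reactant at its lowest located minimum, moves by 0.4 kcal/mol on the way from the gas phase into a conductor-like polarizable continuum model of toluene, at B3LYP-D3(BJ)/def2-SVP, in electronic energy: the two values count as about the same. Next, the barrier, counted from the reactant at its lowest located minimum, moves by 0.1 kcal/mol on the way from the gas phase into the SMD (solvation model based on density) continuum model of toluene, at B3LYP-D3(BJ)/def2-SVP, in electronic energy: the two values count as about the same. Finally, the barrier, counted from the reactant at its lowest located minimum, moves by 0.7 kcal/mol on the way from the gas phase into the SMD (solvation model based on density) continuum model of acetonitrile, at B3LYP-D3(BJ)/def2-SVP, in electronic energy: the two values count as about the same.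

The step leads to the products. The path has a 19.0 kcal/mol reaction energy between the minima at the two ends of the path, in electronic energy at ωB97M-V/def2-TZVP//B3LYP-D3(BJ)/def2-SVP in the gas phase. Its minima also carry a 13.0 kcal/mol reaction energy between the minima at the two ends of the path, in electronic energy at B3LYP-D3(BJ)/def2-SVP in the gas phase. The calculation finds a 22.7 kcal/mol reaction energy between the separate, relaxed molecules of the two sides, in electronic energy at ωB97M-V/def2-TZVP//B3LYP-D3(BJ)/def2-SVP in the gas phase. The blind forecast of 8.0 kcal/mol for the reaction energy in electronic energy between the separate, relaxed molecules of the two sides at ωB97M-V/def2-TZVP//B3LYP-D3(BJ)/def2-SVP in the gas phase lies 14.7 kcal/mol under the calculated value.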